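`FC(F)(F)c1cn[c:7]([N:6]=[N+:1]=[N-:4])[n:5]c1>>FC(F)(F)c1cn[c:7]2[n:6][n:1][n:4][n:5]2c1`

`c1ccc(-c2cn[c:7]([N:6]=[N+:1]=[N-:4])[n:5]c2)cc1>>c1ccc(-c2cn[c:7]3[n:6][n:1][n:4][n:5]3c2)cc1`

The two reactions shown share their class: either one, taken from left to right as drawn, is an azide-tetrazole ring closure.

One group separates the two structures: the trifluoromethyl member carries a trifluoromethyl group at the position where the phenyl member carries a phenyl group. On the left-hand side of each reaction stands a pyrimidine ring with an azide chain on C7, the ring carbon between N5 and the other ring nitrogen. The chain runs from N6, bonded to C7, through N1 to the terminal N4, with a formal positive charge on N1 and a formal negative charge on N4. On the right-hand side stands a bicyclic molecule, in which the six-membered ring is fused to a new five-membered ring of C7, N6, N1, N4 and N5; C7 and N5 are the two atoms shared by the rings. The new bond in both reactions is N5-N4, which closes that ring, and no drawn bond is lost. C7-N6, drawn single on the left-hand side, gains double-bond character in the new ring. N1-N4, drawn double in the chain, becomes a ring bond. The formal charges on N1 and N4 are gone from the right-hand side. On both sides of each reaction, the changed group stands on the ring carbon opposite C7. Its point of attachment is separated from N5 by one ring carbon and from C7 by two ring atoms along either path around the ring.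

Structures are not part of the comparison: reactants and products are those optimised at B3LYP-D3(BJ)/def2-SVP for both levels; a difference of 1.0 kcal/mol or less is too close to call; above that, the lower reaction energy is the more negative or less positive one; only the level changes; the reaction energies stay electronic and in the gas phase; a reaction energy is, for both members, the difference between the reactant and the product, each at its lowest located minimum, left-hand side subtracted from right-hand side.

For the reaction energy at B3LYP/def2-SVP the calculation returns 8.5 kcal/mol for the trifluoromethyl member and 6.9 kcal/mol for the phenyl member: a difference of 1.6 kcal/mol, and the phenyl member lies lower.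

Taken at B3LYP-D3(BJ)/def2-SVP, the reaction energy is 7.7 kcal/mol in the trifluoromethyl member's case and 6.1 kcal/mol in the phenyl member's; the two differ by 1.6 kcal/mol, with the phenyl member the lower.

The difference, the phenyl member's reaction energy less the trifluoromethyl member's, is what a formal exchange would cost or give: the phenyl member's reaction forwards together with the trifluoromethyl member's backwards.

The step from B3LYP/def2-SVP to B3LYP-D3(BJ)/def2-SVP changes the reaction energy of the trifluoromethyl member by -0.8 kcal/mol and that of the phenyl member by -0.8 kcal/mol: the difference stays at -1.6 kcal/mol, the same to the tenth.

For this class the count runs over 447 pairs, which draw on 391 reactions: signs aside, the median is 0.7 kcal/mol for a reaction energy's shift and 0.1 kcal/mol for a difference's change, and 0.1 kcal/mol bounds the change in eight pairs out of ten; of 166 pairs with a lower member at B3LYP/def2-SVP, that member is still the lower at B3LYP-D3(BJ)/def2-SVP in 159, the other one in none, and the call is too close in 7; this pair is one of the pairs counted for the class.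

In the case of one more pair from this class, the difference at B3LYP/def2-SVP serves as the estimate at B3LYP-D3(BJ)/def2-SVP, to within 0.1 kcal/mol eight times out of ten; the lower member stays the lower in 159 of 166 pairs that can be ranked; for a single reaction energy the median shift is 0.7 kcal/mol: at least twice a difference's 0.1 kcal/mol; the 0.1 kcal/mol reflects how the differences scatter, not how accurate either level is.

The rule holds exactly here: the difference is the same to the tenth at both settings; the ranking is the same both times: the phenyl member lies lower at B3LYP/def2-SVP and at B3LYP-D3(BJ)/def2-SVP.

How often such an estimate holds was counted on some computed cases of the class; for further cases it may hold less often.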